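`O=[S@:1](c1ccoc1)[O:2][CH2:6][CH:8]=[CH2:5]`

C5-S1 has to form and C6-O2 has to break: `O=[S@:1](c1ccoc1)[O:2][CH2:6][CH:8]=[CH2:5]>>O=[S@@:1](c1ccoc1)([CH2:5][CH:8]=[CH2:6])=[O:2]`. I read the left side. S1 carries a doubly bonded oxygen, the furan ring and O2. O2 is joined to the methylene carbon C6. C6 is joined to C8, and C8 is double-bonded to the terminal carbon C5. Now the right side. S1 is joined to C5, and O2 is double-bonded to S1. The furan ring and the other oxygen stay on S1. The allyl chain has changed ends: C5 is now the methylene carbon on sulfur, and C6 is the terminal carbon. So three more bonds change. C5-C8 drops to a single bond. C8-C6 rises to a double bond. O2-S1 rises to a double bond.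

The step drawn here, read from left to right, is a [2,3] rearrangement of an allyl sulfinate to an allyl sulfone.

At the transition state the reacting atoms form a ring of five atoms. I have the step. Now the questions. How high is this saddle point? Is that height one number or several? If I keep the geometries and change the level, what does each level give?

I fix the meaning of the word barrier: unless something else is named, an energy here is an electronic energy at ωB97M-V/def2-TZVP on geometries from B3LYP-D3(BJ)/def2-SVP in the gas phase and a barrier is counted from the reactant at its lowest located minimum. On this footing the saddle point stands at a 37.1 kcal/mol barrier at ωB97M-V/def2-TZVP//B3LYP-D3(BJ)/def2-SVP in the gas phase, in electronic energy, above the reactant at its lowest located minimum.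

That is one correct number. I hold the geometries still and change only the level. With the saddle point and the minima on both sides kept as optimised at B3LYP-D3(BJ)/def2-SVP, the barrier in electronic energy above the reactant at its lowest located minimum in the gas phase comes to 35.8 kcal/mol at B3LYP-D3(BJ)/def2-SVP, 33.8 kcal/mol at B3LYP-D3(BJ)/6-31G(d), 29.7 kcal/mol at B3LYP-D3(BJ)/def2-TZVP, 42.2 kcal/mol at ωB97X-D/def2-SVP and 37.1 kcal/mol at ωB97M-V/def2-TZVP.

All of these belong to one and the same saddle point. I take the shifts one at a time, each against the level of the geometries. I start with a change of basis set alone. In electronic energy in the gas phase, the change from B3LYP-D3(BJ)/def2-SVP to B3LYP-D3(BJ)/6-31G(d)//B3LYP-D3(BJ)/def2-SVP lowers the barrier, counted from the reactant at its lowest located minimum, by 2.0 kcal/mol. I make a second change of basis set. In electronic energy in the gas phase, the change from B3LYP-D3(BJ)/def2-SVP to B3LYP-D3(BJ)/def2-TZVP//B3LYP-D3(BJ)/def2-SVP lowers the barrier, counted from the reactant at its lowest located minimum, by 6.1 kcal/mol. Now I keep the basis set and change the functional. In electronic energy in the gas phase, the change from B3LYP-D3(BJ)/def2-SVP to ωB97X-D/def2-SVP//B3LYP-D3(BJ)/def2-SVP raises the barrier, counted from the reactant at its lowest located minimum, by 6.4 kcal/mol.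

Where does the step lead? I turn from the saddle point to the two ends of the path.

The step shows a reaction energy of 1.4 kcal/mol at B3LYP-D3(BJ)/def2-SVP in the gas phase, in electronic energy, between the minima at the two ends of the path. It also shows a reaction energy of -12.6 kcal/mol at ωB97M-V/def2-TZVP//B3LYP-D3(BJ)/def2-SVP in the gas phase, in electronic energy, between the minima at the two ends of the path.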